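`CCC(=O)[C:3]1=[CH:7][O:2][C:6]1(C)C>>CCC(=O)[C:3]([CH:7]=[O:2])=[C:6](C)C`

`C[C:6]1(C)[O:2][CH:7]=[C:3]1c1ccccc1F>>C[C:6](C)=[C:3](c1ccccc1F)[CH:7]=[O:2]`

Each of the two reactions drawn here, read from left to right, is a four-electron ring opening of a 2H-oxete.

Same in both, the propanoyl member and the 2-fluorophenyl member: a four-membered ring of three carbons and one oxygen, with two methyl groups on one ring carbon and a hydrogen on another. Going round by labels: C3 is double-bonded to C7, C7 is single-bonded to O2, O2 to C6, and C6 back to C3. C6 carries the two methyls, C7 the hydrogen. One bond breaks, O2-C6, and that opens the ring; no bond forms between atoms that were unbonded. C7-O2 rises to a double bond, C3-C6 rises to a double bond, and C7-C3 drops to a single bond. The one changed group is the substituent on C3. In the propanoyl member, C3 holds the carbonyl carbon of a ketone with an ethyl chain on its far side. In the 2-fluorophenyl member, C3 holds a benzene ring, with fluorine on the ring carbon next to the point of attachment. Either way the group sits on an end of C3-C6 and C7-C3, next to C6, the carbon of the bond that breaks. Each product is an open-chain unsaturated aldehyde: C7 is the aldehyde carbon, and C3 bears the changed group.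

The two barriers have one kind of zero: the reactant at its lowest located minimum; no lower barrier is named where the two lie within 1.0 kcal/mol; the numbers compared are electronic energies at B3LYP-D3(BJ)/def2-SVP; one set of geometries, from the gas phase, serves both media.

In the gas phase the barrier is 19.7 kcal/mol for the propanoyl member and 23.8 kcal/mol for the 2-fluorophenyl member: the two lie 4.1 kcal/mol apart, and the propanoyl member has the lower barrier.

The barriers in a conductor-like polarizable continuum model of toluene are 18.7 kcal/mol for the propanoyl member and 23.0 kcal/mol for the 2-fluorophenyl member: the propanoyl member has the lower one, by 4.3 kcal/mol.

Between the gas phase and the conductor-like model of toluene the two barriers move by -1.0 kcal/mol (the propanoyl member) and -0.8 kcal/mol (the 2-fluorophenyl member): the gap (the 2-fluorophenyl member's barrier less the propanoyl member's) goes from +4.1 kcal/mol to +4.3 kcal/mol and so moves by 0.2 kcal/mol.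

Across 368 counted pairs of 264 reactions in this class, the sizes of the moves have these medians: 1.0 kcal/mol for a barrier, 0.2 kcal/mol for a gap; for eight of ten gaps the move is 0.5 kcal/mol or less; the order that is called in the gas phase, in 296 pairs, stands in the conductor-like model of toluene in 289, is turned round in none and is too close to call in 7; the count holds this pair too.

For a further pair of this class, what the gap is in the gas phase serves as the estimate in the conductor-like model of toluene, and 0.5 kcal/mol is what eight of ten keep within; a barrier by itself moves by 1.0 kcal/mol in the median, at least twice as far as a gap (0.2 kcal/mol); none of these numbers says how accurate the continuum model is.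

This pair's gap moves by 0.2 kcal/mol, within the 0.5 kcal/mol that eight of ten keep; and the order stands: the lower barrier is the propanoyl member's in the gas phase and in the conductor-like model of toluene.

How often such an estimate holds was counted on some computed cases of the class; for further cases it may hold less often.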